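Let us begin with what the forecaster had on the board: the two structures, the bonds that change, the level, the medium and the question asked. It had no number of the calculation, and every energy and every distance was still blank.

Here is the step as we draw it: `CC[C:1](C(=O)OC)=[N+:6]=[N-:4].c1cc([C:8]#[CH:5])co1>>CC[C@@:1]1(C(=O)OC)[N:6]=[N:4][CH:5]=[C:8]1c1ccoc1`.

As drawn, from left to right, this step is a 1,3-dipolar cycloaddition of a diazo compound to an alkyne.

Partner A is `CC[C:1](=[N+:6]=[N-:4])C(=O)OC`, which bears C1, N4 and N6, and partner B is `[CH:5]#[C:8]c1ccoc1`, which bears C5 and C8.

Let us walk around the drawing. In partner A, C1 carries an ethyl group and a methyl ester group and is doubly bonded to N6, and N6 is doubly bonded to N4. N6 has the formal plus charge and N4 the formal minus charge. In partner B, C5 is the terminal alkyne carbon with its hydrogen, and C8, its partner in the triple bond, carries the furan ring. Two bonds form: C1-C8 and N4-C5. That closes a five-membered ring through C1, N6, N4, C5 and C8. As drawn in the product, C1 is a quaternary carbon with a single bond to N6, N6 and N4 share a double bond, and C5 and C8 share a double bond.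

From these structures the forecaster reasoned that the ester group would pull electron density from C1 and leave it a poorer nucleophile. It reasoned that the furan ring would donate into the alkyne and that C5 would be the natural site of attack. The forecaster argued that C1 and C8 would each bring substituents that would have to pass one another as their bond forms. It concluded that N4-C5 should be clearly shorter than C1-C8 at the transition state.

Turning to height, the forecaster judged that a diazo ester should be a less reactive dipole than a simple diazoalkane, and that an alkyne should be less reactive than an alkene. Forming a quaternary carbon next to the carbon with the furan ring should add to the cost of the approach. These costs should show up in the barrier from the complex. Against that, the forecaster reasoned that trading two pi bonds for two sigma bonds would release much energy, and it concluded that the transition state should be early with both new bonds still long.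

Now we fill in the blanks from the calculation. Along the path the bonds change in one stage.

We start at C1, where the saddle point of the calculation has C1-C8 measuring 2.34 Å at the transition state. The forecast of 2.45 Å for C1-C8 proved 0.11 Å too long, which counts as a hit.

Next we look across the ring to the nitrogen end, and the same structure has N4-C5 measuring 2.10 Å. The forecast of 2.15 Å for N4-C5 proved 0.05 Å too long, which counts as a hit.

For scale we write the finished ring beside them, with C1-C8 measuring 1.52 Å at the product end of the path and N4-C5 measuring 1.41 Å.

Next we want a measure of bonding, and here by bond order is meant the Wiberg bond order in the IAO basis, by charge the IAO charge, at B3LYP-D3(BJ)/def2-SVP. The bond order of C1-C8 at the transition state, 0.26, is smaller than that of N4-C5, 0.36.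

How far have the forming bonds come? In the same structure C1-C8 has made 26% of its change in bond order at the transition state, and N4-C5 has made 32% of its change in bond order. On average the two forming bonds stand at 29% of their change in bond order, with a synchronicity of 0.91 at the transition state. The bonds inside the partners stand at a bond order of 1.23 for C1-N6 at the transition state, a bond order of 2.46 for C8-C5 and a bond order of 2.26 for N6-N4. The blind forecast that the transition state would be early holds: this is an early transition state.

We also put the frontier orbitals of the two partners on the board. The gap from the HOMO of partner A to the LUMO of partner B at B3LYP-D3(BJ)/def2-SVP, 5.9 eV, is larger than the gap from the HOMO of partner B to the LUMO of partner A at B3LYP-D3(BJ)/def2-SVP, 4.6 eV.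

Last come the energies, and what follows is electronic energy at ωB97M-V/def2-TZVP on geometries from B3LYP-D3(BJ)/def2-SVP in the gas phase, with each barrier counted from the complex of the two partners, wherever nothing else is named. Across the whole step the calculation has a reaction energy of -44.6 kcal/mol at ωB97M-V/def2-TZVP//B3LYP-D3(BJ)/def2-SVP in the gas phase, in electronic energy, between the minima at the two ends of the path. The climb to the saddle point comes out as a barrier of 25.0 kcal/mol at ωB97M-V/def2-TZVP//B3LYP-D3(BJ)/def2-SVP in the gas phase, in electronic energy, above the complex of the two partners. The blind forecast of 19.0 kcal/mol for the barrier in electronic energy above the complex of the two partners at ωB97M-V/def2-TZVP//B3LYP-D3(BJ)/def2-SVP in the gas phase proved 6.0 kcal/mol too low.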